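`FC(F)(F)c1cccc[c:1]1[N+:8]#[C-:5]`

Take two bonds, C1-C5 and C1-N8, and look at them in the reaction as drawn: `FC(F)(F)c1cccc[c:1]1[N+:8]#[C-:5]>>FC(F)(F)c1cccc[c:1]1[C:5]#[N:8]`. C1-C5 forms and C1-N8 breaks. What does that ask of the molecule? Start on the left. C1 is a carbon of the six-membered benzene ring, and the group it carries is joined through N8. C5 is bonded to N8 and to nothing else. You see a formal plus on N8, a formal minus on C5 and a triple bond between the two.

Now go to the right. C1 is bonded to C5, and C5 is bonded to N8, which has no other bonded neighbour. Neither atom bears a formal charge, and the triple bond is still drawn between the same two atoms. What has happened to that pair, then? Read from the ring, it has turned round: the isocyano group of the reactant has become the cyano group of the product, with the same two atoms in the opposite sequence.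

What does C5 gain? A bond to C1. What does N8 lose? Its bond to C1. Count the bonds at C1 as a check: two ring bonds and one to the group, on the left and on the right alike.

And what stays put? The ring keeps all six of its carbons, four of them bearing hydrogen. The ring carbon next to C1 carries the trifluoromethyl group on both sides of the arrow, and the drawing leaves its three carbon-fluorine bonds untouched. Does any atom enter or leave? None does, so reactant and product are isomers, and you can write the step as one molecule rearranging on itself. Keep your eye on three atoms, C1, N8 and C5: all the drawn change lies there.

No structure was relaxed in a solvent: each number there rests on single points at the gas-phase geometries and is set against the gas phase; energies are electronic, at B3LYP-D3(BJ)/def2-SVP, the barrier counted from the minimum at the reactant end of the path; 0.5 kcal/mol or less counts as about the same. For this step the calculation gives a barrier of 42.8 kcal/mol in the gas phase. For acetonitrile, the conductor-like model raises the barrier by 0.2 kcal/mol; SMD lowers it by 0.5 kcal/mol: both count as about the same as in the gas phase. For toluene, the conductor-like model raises the barrier by 0.1 kcal/mol; SMD lowers it by 0.3 kcal/mol: both count as about the same as in the gas phase. Acetonitrile and toluene leave the barrier about where the other does, 0.1 kcal/mol apart, both in the conductor-like model. Charges are IAO charges. The labelled atoms are C1, the ring carbon that carries the group, and N8 and C5, the nitrogen and the carbon of that group; at them C1-C5 forms and C1-N8 breaks. The labelled atoms bear about as much charge, whatever its sign, at the transition state as at the reactant end of the path. In every 100 steps computed alike whose labelled atoms bear about as much charge, signs aside, at the transition state, acetonitrile in the conductor-like model lowers the barrier in 55, raises it in 12 and leaves it about the same in 33: this step belongs to the 33 with about the same barrier; in SMD acetonitrile leaves this step's barrier about the same.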